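`C[O:1][N:6](C)[NH:7][N:13]=O>>C[O:1][N:13]=O.[H]/[N:7]=[N:6]\C` is the first reaction on our board, and `N[CH:4]([N:5]=[CH2:2])[OH:10]>>N[CH:4]=[N+:5]=[CH-:2].[OH2:10]` is the second reaction. Between the nitroso compound that comes apart into methyl nitrite and methyldiazene and the hydroxy imine that sheds water, which has the higher barrier, and how does the gap between the two change on the way from electronic energy to free energy?

Let us take the first reaction and read its reactant from the left. A methyl group sits on O1, and O1 is bonded to N6: a methoxy group on nitrogen. N6 carries a second methyl group as well, and its third bond goes to N7. N7 bears one hydrogen and is bonded onward to N13. N13 has a double bond to a terminal oxygen that has no label of its own, and with it a nitroso group ends the chain. Three nitrogens and one oxygen stand in a row, O1, N6, N7, N13, with single bonds between them as drawn.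

Now the right side of the arrow, where two molecules stand. One is methyl nitrite: the same methyl group on O1, O1 now bonded to N13, and N13 still double-bonded to the terminal oxygen. The other is methyldiazene, with N6 and N7 joined by a double bond, N6 still holding its methyl group and N7 its hydrogen. We can write the changes one by one. O1-N13 forms. N7-N13 breaks, and N6-O1 breaks. N6-N7 rises to a double bond. Put in words, N13 trades N7 for O1 as its neighbour, and N6 trades O1 for a second bond to N7. At the saddle point of the step the reacting atoms O1, N6, N7 and N13 form a ring of four atoms. Every hydrogen stays where it started. Three on each methyl group and one on N7 make seven bonds to hydrogen on the left, and all seven are there on the right.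

Turn to the second reaction. Its reactant is built around one carbon with four single bonds, C4. C4 carries an amino group, a hydroxyl group whose oxygen is O10, one hydrogen, and N5. N5 is an imine nitrogen: a double bond joins it to C2, a methylene carbon, and one of the two hydrogens on C2 is H2. Across the arrow we find water, made of O10, H2 and the hydrogen that O10 had from the start. Beside the water stands a chain of three atoms, C4, N5 and C2, linked by two double bonds, with a formal plus on N5 and a formal minus on C2. C4 still has its amino group and its hydrogen, and C2 has one hydrogen left. Written out again, O10-H2 forms. C2-H2 breaks, and C4-O10 breaks. C4-N5 rises to a double bond. The two atoms that leave as part of water come from the two ends of the C2, N5, C4 unit: H2 from C2 and O10 from C4. The reactant has no formal charges, and the right side has one pair of them, both in the same molecule.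

Now the two drawings next to each other. Each has one molecule left of the arrow and two right of it. Each has one bond that forms, two that break, and one that rises to a double bond between two atoms that stay joined. The first reaction has seven heavy atoms in its reactant, the second reaction five. Every changing bond in the first reaction joins nitrogen to nitrogen or nitrogen to oxygen, and carbon stands outside the change. The second reaction has carbon at C2 and C4, nitrogen at N5, oxygen at O10 and hydrogen at H2. The first reaction ends in two uncharged molecules that both hold carbon, and the second reaction ends with water beside a molecule with formal charges. Side by side, in the second reaction a hydrogen is among the atoms whose bonds form or break, in the first reaction none is; both start from one molecule and end as more than one; the two are paired because their electronic barriers lie within 5.0 kcal/mol, their heavy atoms within three, they share no molecule and are not of one class.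

All barriers here stand at ωB97M-V/def2-TZVP on geometries from B3LYP-D3(BJ)/def2-SVP in the gas phase; each barrier is counted from the minimum at the reactant end of the path. Temperature 298.15 K; zero-point and thermal terms from a frequency calculation at B3LYP-D3(BJ)/def2-SVP. The calculation takes the chain from O1 to N13 over to methyl nitrite and methyldiazene. The first reaction's barrier in kcal/mol: electronic energy 49.7; with zero-point energy 46.8; enthalpy 47.1; free energy (harmonic, 1 atm) 46.4; free energy (low modes after Grimme, 1 M) 46.5. For the second reaction, in kcal/mol: 53.0 in electronic energy, 48.6 with zero-point energy, 48.7 as an enthalpy, 48.5 as a free energy (harmonic, 1 atm), 48.5 as a free energy (low modes after Grimme, 1 M).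

Back at the board, the left side of each arrow holds one molecule. Moving the standard state from 1 atm to 1 M leaves both free-energy barriers as they are: in each reaction one species goes in and one saddle point comes out. What is left of the last step once the standard state is set aside, +0.1 in the first reaction and 0.0 kcal/mol in the second, is the low modes' treatment after Grimme.

In electronic energy the second reaction's barrier is the higher by 3.3 kcal/mol, in free energy (low modes after Grimme, 1 M) by 2.0 kcal/mol: the gap has shrunk by 1.3 kcal/mol. Zero-point energy gives +1.5, the step to enthalpy +0.2, the step to free energy -0.5 and the last step +0.1 kcal/mol to the first reaction's barrier less the second's: in sum +1.3 kcal/mol, from -3.3 kcal/mol in electronic energy to -2.0 kcal/mol in free energy (low modes after Grimme, 1 M); a plus raises the first reaction's barrier against the second's. The largest of the four parts is that of zero-point energy; among pairs of this kind (a hydrogen at the changing bonds in one reaction alone; both from one molecule to more than one) drawn as this one is, computed alike, in which one step leads at all, it is that step in 81 of every 100. Zero-point energy shifts the second reaction's barrier by -4.4 and the first reaction's by -2.9 kcal/mol; 1.5 kcal/mol lies between the two steps, and the lower one is the second reaction's.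

In the second reaction, C2-H2 sits at the methylene end of the imine, on the other side of N5 from C4. The first reaction has seven modes above 2,500 cm-1 in the reactant and seven at the saddle point; the second has six and five; in both the first count equals the number of bonds to hydrogen atoms; in the second reaction one bond to hydrogen breaks, C2-H2, and one such mode is missing at the saddle point; in the first reaction none breaks and none is missing. Both methyl groups of the first reaction and the amino group of the second reaction hold on to their hydrogens from one side of the arrow to the other. The first reaction's zero-point step has -0.8 from the modes above 2,500 cm-1 and -2.1 kcal/mol from all other modes together, the second's -4.1 and -0.3 kcal/mol: the part of the modes above 2,500 cm-1 is the lower in the second reaction, by 3.3 kcal/mol. Our pair has one hydrogen changing its neighbour, H2 of the second reaction, which goes from C2 to O10. The zero-point step is the lower where a hydrogen is among the atoms whose bonds form or break, as in 82 of 100 pairs of this kind; here every pair of the kind is counted, whichever step leads, and only the two zero-point steps are compared. In the second reaction one stretch of a bond to hydrogen, a mode above 2,500 cm-1, is there in the reactant and not at the saddle point: that of the bond that breaks; its zero-point energy comes off the barrier; the modes above 2,500 cm-1 put 3.3 kcal/mol between the two zero-point steps, and all other modes together take back 1.8 kcal/mol of it.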